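`CO[C:4](C)=[C:3]=O.Fc1cc(F)cc([CH:1]=[O:5])c1`

C4 of the ketene `CO[C:4](C)=[C:3]=O` bears a methoxy group and a methyl group, and its neighbour C3 bears the ketene oxygen. C1 of the aldehyde `[O:5]=[CH:1]c1cc(F)cc(F)c1` bears a hydrogen and a phenyl ring with fluorine atoms at both meta positions, and its neighbour O5 is the carbonyl oxygen. Written out, the step is `CO[C:4](C)=[C:3]=O.Fc1cc(F)cc([CH:1]=[O:5])c1>>CO[C@:4]1(C)[C:3](=O)[O:5][C@H:1]1c1cc(F)cc(F)c1`. As drawn, from left to right, this step is a [2+2] cycloaddition of a ketene with a carbonyl compound to a beta-lactone. Two bonds form, C4-C1 and C3-O5.

From these structures one would expect C3 to be the electrophilic site of the ketene and C4 its nucleophilic one. The forecaster reasoned that the methoxy group on C4 would raise that nucleophilicity by pushing electron density into the ketene. The forecaster argued that the two fluorine atoms would make C1 a better electrophile than in a plain aromatic aldehyde. It expected the interaction of C4 with C1 to dominate, so that C4-C1 would change ahead of C3-O5. The forecaster judged that the transition state would hold both new bonds partly formed and would lie central on the path. It reasoned that the ring closure behind that point would run straight to the lactone in one stage. The forecaster thought that the methoxy group and the polarized match of the partners would bring the barrier below that of an unactivated ketene and aldehyde.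

Now the calculation takes over. Unless something else is named, an energy here is an electronic energy at B3LYP-D3(BJ)/def2-SVP in the gas phase, and a barrier is counted from the complex of the two partners. The charges are IAO charges and the bond orders are of Wiberg's kind, in the IAO basis.

The atoms to watch on the path are C4, C1, C3 and O5. 2% into the stretch of the path in which the bonds change, the electronic energy at B3LYP-D3(BJ)/def2-SVP in the gas phase stands at 14.4 kcal/mol above the complex of the two partners; C4-C1 is 2.78 Å long (bond order 0.04), C3-O5 is 2.27 Å long (0.10).

Where on the path does the transition state lie? The transition state lies at 19% of the stretch of the path in which the bonds change. The blind forecast that the transition state would be central does not hold: judged by how far the bond changes have come, the transition state is early.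

How high does it stand? The calculation finds a barrier of 18.4 kcal/mol in electronic energy above the complex of the two partners at B3LYP-D3(BJ)/def2-SVP in the gas phase. Beside it stands a barrier of 21.8 kcal/mol in electronic energy above the complex of the two partners at ωB97M-V/def2-TZVP//B3LYP-D3(BJ)/def2-SVP in the gas phase. Concerning the height, the blind forecast of 21.0 kcal/mol for the barrier in electronic energy above the complex of the two partners at B3LYP-D3(BJ)/def2-SVP in the gas phase was 2.6 kcal/mol too high.

Do C4-C1 and C3-O5 change together or one after the other? C3-O5 reaches half of its change at 26% of the stretch of the path in which the bonds change. C4-C1 reaches half of its change at 54% of that stretch. On their sequence, the blind forecast that C4-C1 would change before C3-O5 along the path does not hold: along the path C4-C1 lags behind C3-O5.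

And the shape of the path? The forecast that the path would run in one stage holds: along the path the bonds change in one stage.

Back to C4, C1, C3 and O5 at a second point of the path. 25% into the stretch of the path in which the bonds change, the electronic energy at B3LYP-D3(BJ)/def2-SVP in the gas phase stands at 17.4 kcal/mol above the complex of the two partners; C4-C1 is 2.54 Å long (bond order 0.22), C3-O5 is 1.76 Å long (0.50).

At 25% of that stretch the path is not yet at its end: the energy there lies 47.5 kcal/mol above the minimum at the product end of the path. The step as a whole shows a -30.1 kcal/mol reaction energy in electronic energy between the minima at the two ends of the path at B3LYP-D3(BJ)/def2-SVP in the gas phase.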